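Student: Which bonds have to be made and broken when this diazo compound meets this alkene, and what happens to the barrier when the calculation is done a second way?

Tutor: The bonds to make in `CC(=O)[CH:6]=[N+:4]=[N-:2].C/[CH:9]=[CH:5]/C=O>>CC(=O)[C@H:6]1[N:4]=[N:2][C@H:5](C=O)[C@H:9]1C` are C6-C9 and N2-C5. The step drawn here, read from left to right, is a 1,3-dipolar cycloaddition of a diazo compound to an alkene.

Let us take the two molecules one at a time. The diazo compound is `CC(=O)[CH:6]=[N+:4]=[N-:2]`. Its carbon C6 carries one hydrogen and an acetyl group, and a double bond joins it to N4, which bears the formal plus charge. N4 is also joined to the terminal nitrogen N2, which bears the formal minus charge. The alkene is `C/[CH:9]=[CH:5]/C=O`, drawn trans. Its double bond joins C9, which carries a methyl group and one hydrogen, to C5, which carries a formyl group and one hydrogen.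

Now the bonds, one by one. C6-C9 is a new bond, joining the acetyl-bearing carbon to the methyl-bearing carbon. N2-C5 is a new bond, joining the terminal nitrogen to the formyl-bearing carbon. Nothing on the drawing is broken outright. C6-N4 drops to a single bond, and C9-C5 drops to a single bond. N4-N2 is drawn as a double bond on both sides of the arrow.

The product, `CC(=O)[C@H:6]1[N:4]=[N:2][C@H:5](C=O)[C@H:9]1C`, is a five-membered ring made up of C6, N4, N2, C5 and C9. The formal charges on N4 and N2 are gone, and the ring carbons C6, C5 and C9 bear the acetyl, formyl and methyl groups, each with one hydrogen.

Gas phase, electronic energies, barriers from the separated molecules; the geometries come from B3LYP-D3(BJ)/def2-SVP. This step's barrier is 18.0 kcal/mol at M06-2X/def2-TZVP and 16.3 kcal/mol at ωB97M-V/def2-TZVP: it moves by -1.7 kcal/mol. Its class, 633 steps computed alike, has a median of -1.5 kcal/mol for that change, with eight of ten from -2.0 kcal/mol to -0.9 kcal/mol: this step lies inside that span. Add the class's median to a barrier at M06-2X/def2-TZVP: in eight of ten or more of these steps the sum lay within 0.6 kcal/mol of the barrier at ωB97M-V/def2-TZVP; on a next step of the class allow for as much. This step's own sum, 16.5 kcal/mol, misses its barrier at ωB97M-V/def2-TZVP by 0.2 kcal/mol: within the allowance.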